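The problem as it is set: for the single step `CC[C:3](/N=[C:5](/C)[CH:9](C)[CH3:2])=[O:4]>>C[CH:9]=[CH2:2].CC[C:3]1([OH:4])N=[C:5]1C`, how high is the barrier, and what is the reaction energy between the two sides? The convention in which the answer is wanted comes next. In brief, what follows is electronic energy at B3LYP-D3/TZVP in the gas phase wherever nothing else is named, with each barrier counted from the reactant as the data set optimised it on its own. Bond orders and charges are ours, at B3LYP-D3(BJ)/def2-SVP on the geometries of the RGD1 data set; the energies are that set's own, at B3LYP-D3/TZVP; the set assigned the saddle point to this reaction with a trained classifier, and it reports no path followed from it at a DFT level.

The solution begins with the drawn structures. The reactant `CC[C:3](=[O:4])/N=[C:5](/C)[CH:9](C)[CH3:2]` carries a carbonyl group, C3 with O4, joined through nitrogen to the imine carbon C5, and C5 bears an isopropyl group whose central carbon is C9 and one of whose methyl carbons is C2. On the product side stand two molecules, `[CH2:2]=[CH:9]C` and `CC[C:3]1([OH:4])N=[C:5]1C`. Four bonds differ between the two drawings. C9-C5 breaks and C2-H2 breaks, which detaches the three-carbon unit. O4-H2 forms, which gives a hydroxyl group on C3, and C3-C5 forms, which closes a three-membered ring of C3, nitrogen and C5. C9-C2 rises to a double bond, and C3-O4 drops to a single bond. The reacting atoms C3, O4, H2, C2, C9 and C5 make up a ring of six at the saddle point.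

What height should such a step have? The forecaster reasoned that a hydrogen shift and a fragmentation with ring closure would each be demanding alone. It reasoned that the acyl group would have to bend sharply toward C5, and that much of the cost of the small ring would be paid before any new bond is complete. The forecaster judged that the alkyl substituents would help little. It therefore expected a barrier above that of simple fragmentations of this type. For the geometry, the forecaster expected C9-C5 to be substantially stretched, and it expected C3-C5 to be only partly made.

For the height, the calculation gives a 104.0 kcal/mol barrier in electronic energy at B3LYP-D3/TZVP in the gas phase (above the reactant as the data set optimised it on its own). On the barrier: the blind forecast of 70.0 kcal/mol for the barrier in electronic energy at B3LYP-D3/TZVP in the gas phase (above the reactant as the data set optimised it on its own) came out 34.0 kcal/mol too low. For the balance between the two sides the calculation gives a reaction energy in electronic energy at B3LYP-D3/TZVP in the gas phase (between the molecules of the two sides, each as the data set optimised it on its own) that comes to 60.6 kcal/mol. For the back reaction, propene adding to the ring compound, it gives a reverse barrier in electronic energy at B3LYP-D3/TZVP in the gas phase (above the separate products, each as the data set optimised it on its own) that comes to 43.4 kcal/mol.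

The next question is what the saddle point looks like. The calculated geometry has lengths of 1.78 Å for C3-C5 and 1.29 Å for O4-H2 and 2.53 Å for C9-C5 and 1.29 Å for C2-H2 at the transition state. On the ring-closing bond: the forecast of 2.10 Å for C3-C5 came out 0.32 Å too long. On the bond to the departing carbon: the forecast of 2.25 Å for C9-C5 came out 0.28 Å too short.

How far each bond has changed calls for bond orders, and here bond orders are Wiberg bond orders in the IAO basis and charges are IAO charges, at B3LYP-D3(BJ)/def2-SVP on the data set's geometries. For the two breaking bonds, C9-C5 has made 73% of its change in bond order at the transition state, and C2-H2 has made 48% of its change in bond order. For the two forming bonds, C3-C5 has made 54% of its change in bond order, and O4-H2 has made 42% of its change in bond order. Two comparisons are resolved by the calculation: at the transition state, C9-C5 is further along than C2-H2, and at the transition state, O4-H2 is less advanced than C9-C5. Over all four, the four forming and breaking bonds have made 54% of their change in bond order on average at the transition state, and this is a central transition state. The calculation also gives a synchronicity of 0.89 at the transition state. The two bonds that only change in order appear as C9-C2 with a bond order of 1.39 at the transition state and C3-O4 with a bond order of 1.37. The charges around the migrating hydrogen show H2 with a charge of 0.26 e, between C2 with a charge of -0.41 e and O4 with a charge of -0.47 e.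

In short: a barrier of 104.0 kcal/mol in electronic energy at B3LYP-D3/TZVP in the gas phase (above the reactant as the data set optimised it on its own); a reaction energy of 60.6 kcal/mol in electronic energy at B3LYP-D3/TZVP in the gas phase (between the molecules of the two sides, each as the data set optimised it on its own).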